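The drawing already tells where the groups sit: `[CH2:4]=[S+:6][O-:7].COC(=O)[C:9]#[C:3]C(F)(F)F>>COC(=O)[C:9]1=[C:3](C(F)(F)F)[CH2:4][S:6][O:7]1`. On the alkyne, C9 carries the ester group and C3 carries the trifluoromethyl group, so each alkyne carbon bears a substituent directly. On the other partner, S6 stands between the methylene end C4 and the oxygen O7, with a formal positive charge on S6 and a formal negative charge on O7.

The step drawn here, read from left to right, is a 1,3-dipolar cycloaddition of a sulfine (a thiocarbonyl oxide) to an alkyne.

Two bonds form, C4-C3 and O7-C9, and a five-membered ring of C3, C4, S6, O7 and C9 closes. In the product C4-S6 is a single bond, and C3 and C9 share a double bond.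

From the structures alone, one would expect the two electron-pulling groups on the triple bond to narrow the orbital gap to the dipole. The forecaster reasoned that a small gap should ease the approach. It thought that bending the linear alkyne would work against this, and that bringing the poorly nucleophilic sulfine oxygen into bonding range would do so as well. The forecaster reasoned that an alkyne pi bond and a weak carbon-sulfur pi bond would be exchanged for two new single bonds, which should release energy. It expected the weak sulfur-oxygen bond kept in the ring and the lost charge separation to temper this a little.

For the numbers from here on, barriers are counted from the separated molecules; unless something else is named they are given in electronic energy, in the gas phase, at ωB97M-V/def2-TZVP//B3LYP-D3(BJ)/def2-SVP. The calculation finds a barrier in electronic energy above the separated molecules at ωB97M-V/def2-TZVP//B3LYP-D3(BJ)/def2-SVP in the gas phase that comes to 15.3 kcal/mol. The blind forecast of 16.0 kcal/mol for the barrier in electronic energy above the separated molecules at ωB97M-V/def2-TZVP//B3LYP-D3(BJ)/def2-SVP in the gas phase was 0.7 kcal/mol too high, which counts as a hit.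

The same saddle point also carries a barrier in electronic energy above the complex of the two partners at ωB97M-V/def2-TZVP//B3LYP-D3(BJ)/def2-SVP in the gas phase that comes to 21.1 kcal/mol. Counted from the complex of the two partners the barrier in electronic energy at B3LYP-D3(BJ)/def2-SVP in the gas phase is 9.3 kcal/mol higher than counted from the separated molecules. The depth of the complex is no sharp number here: in a double-zeta basis close partners borrow each other's basis functions, and that lowers both the complex and the transition state by a few kcal/mol against the separated molecules.

The next question is what the level of theory does to the same geometries. The barrier in electronic energy above the separated molecules in the gas phase, always with the saddle point and the minima on both sides as optimised at B3LYP-D3(BJ)/def2-SVP, comes to 5.0 kcal/mol at B3LYP-D3(BJ)/def2-SVP, 9.5 kcal/mol at M06-2X/6-311+G(d,p), 15.2 kcal/mol at M06-2X/def2-TZVP, 17.7 kcal/mol at ωB97X-D/def2-TZVP and 15.3 kcal/mol at ωB97M-V/def2-TZVP. Step by step, in electronic energy in the gas phase, the change from B3LYP-D3(BJ)/def2-SVP to M06-2X/6-311+G(d,p)//B3LYP-D3(BJ)/def2-SVP raises the barrier, counted from the separated molecules, by 4.5 kcal/mol. Likewise, in electronic energy in the gas phase, the change from B3LYP-D3(BJ)/def2-SVP to M06-2X/def2-TZVP//B3LYP-D3(BJ)/def2-SVP raises the barrier, counted from the separated molecules, by 10.1 kcal/mol. In the same way, in electronic energy in the gas phase, the change from B3LYP-D3(BJ)/def2-SVP to ωB97X-D/def2-TZVP//B3LYP-D3(BJ)/def2-SVP raises the barrier, counted from the separated molecules, by 12.7 kcal/mol.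

Now to where the step leads. The path ends with a -51.8 kcal/mol reaction energy in electronic energy between the minima at the two ends of the path at ωB97M-V/def2-TZVP//B3LYP-D3(BJ)/def2-SVP in the gas phase. Its geometries carry a -61.4 kcal/mol reaction energy in electronic energy between the minima at the two ends of the path at B3LYP-D3(BJ)/def2-SVP in the gas phase. The separated molecules show a -57.7 kcal/mol reaction energy in electronic energy between the separate, relaxed molecules of the two sides at ωB97M-V/def2-TZVP//B3LYP-D3(BJ)/def2-SVP in the gas phase. The blind forecast of -48.0 kcal/mol for the reaction energy in electronic energy between the separate, relaxed molecules of the two sides at ωB97M-V/def2-TZVP//B3LYP-D3(BJ)/def2-SVP in the gas phase was 9.7 kcal/mol too high.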